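Question: which bonds change when `N=C1CC(C=O)C1` falls apart into `[C-]#[O+]`, `[H]/N=C1/C=CC1` and `[H][H]`, and how far does the barrier move when the level of theory is changed?

Answer. The bonds come from the labelled reaction, `N=C1C[CH:2]([CH:1]=[O:9])[CH2:5]1>>[O+:9]#[C-:1].[H]/N=C1\C[CH:2]=[CH:5]1.[H][H]`. One bond is made: H1-H5 forms and becomes the hydrogen molecule. Three bonds are given up. C1-H1, the bond from the aldehyde carbon to its hydrogen, breaks. C5-H5, a bond to hydrogen on the ring carbon next to C2, breaks. C2-C1, which ties the aldehyde group to the four-membered carbon ring, breaks. What remains of the aldehyde group is C1 and O9, and they leave as `[C-]#[O+]`, with C1-O9 rising from a double to a triple bond. Within the carbon ring, C2-C5 rises to a double bond, so the saturated ring of the reactant becomes the unsaturated ring of `[H]/N=C1/C=CC1`, with the imine group still attached to its own carbon.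

At the saddle point the reacting atoms H1, C1, C2, C5 and H5 form a ring of five atoms. The saddle point and the minima on both sides of it were optimised at B3LYP-D3(BJ)/def2-SVP in the gas phase; the other levels are single points on those geometries.

Three things are open. How high is the barrier at the level of the geometries? What does the dispersion term contribute to it? Where does the barrier stand at the remaining level, and what happens to the reaction energy along the way?

A convention is needed for the answers: energies are given in electronic energy at B3LYP-D3(BJ)/def2-SVP in the gas phase, unless something else is named, and a barrier is counted from the minimum at the reactant end of the path. For the level of the geometries, the calculation finds a barrier of 74.3 kcal/mol in electronic energy above the minimum at the reactant end of the path at B3LYP-D3(BJ)/def2-SVP in the gas phase. The fragments lie at a 43.3 kcal/mol reaction energy in electronic energy between the minima at the two ends of the path at B3LYP-D3(BJ)/def2-SVP in the gas phase.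

Next, the dispersion term is left out. The single points then yield a barrier of 75.3 kcal/mol in electronic energy above the minimum at the reactant end of the path at B3LYP/def2-SVP//B3LYP-D3(BJ)/def2-SVP in the gas phase, along with a 41.9 kcal/mol reaction energy in electronic energy between the minima at the two ends of the path at B3LYP/def2-SVP//B3LYP-D3(BJ)/def2-SVP in the gas phase. As for the size of that step, at B3LYP-D3(BJ)/def2-SVP, in electronic energy, the D3(BJ) dispersion term moves the barrier, counted from the minimum at the reactant end of the path, by 1.0 kcal/mol, which counts as about the same.

The remaining level comes out with a barrier of 77.2 kcal/mol in electronic energy above the minimum at the reactant end of the path at M06-2X/def2-TZVP//B3LYP-D3(BJ)/def2-SVP in the gas phase. Its companion is a 38.2 kcal/mol reaction energy in electronic energy between the minima at the two ends of the path at M06-2X/def2-TZVP//B3LYP-D3(BJ)/def2-SVP in the gas phase. Set against the starting level, in electronic energy in the gas phase, the change from B3LYP-D3(BJ)/def2-SVP to M06-2X/def2-TZVP//B3LYP-D3(BJ)/def2-SVP raises the barrier, counted from the minimum at the reactant end of the path, by 2.8 kcal/mol.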